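Groups first, as drawn: in `C=[C:4]([CH3:2])/[CH:3]=[CH:5]\[NH2:7]` an amino group sits on C5, with H7 as one of the two hydrogens on N7, while C4 carries a methyl group, C2, and a methylene end. C3 stands between C4 and C5, and C3 and C5 each bear one hydrogen. Labelled, the step reads `C=[C:4](/[CH:3]=[CH:5]\[NH2:7])[CH3:2]>>[CH4:2].[H]/[N:7]=[CH:5]/[CH:3]=[C:4]=C`, with `[CH4:2]` and `[H]/[N:7]=[CH:5]/[CH:3]=[C:4]=C` on the right. Sorted by what happens to the bonds, this step stands with steps that start from one molecule, from a public data set, recomputed alike, in which likewise a carbon-hydrogen bond forms, a carbon-carbon bond breaks, a hydrogen-nitrogen bond breaks, a carbon-carbon single bond becomes a double bond, a carbon-nitrogen single bond becomes a double bond and a carbon-carbon double bond becomes a single bond. The class takes in which changing bonds share an atom and leaves out all else in a structure; in size the members go up to 9 non-hydrogen atoms. The amino end of the chain and the methyl carbon are the two places to watch. C3-C5 starts as a double bond, and C4-C3 starts as a single bond. H7 leaves nitrogen and ends up on carbon: N7-H7 breaks and C2-H7 forms. C2-C4 breaks as well, which takes the methyl carbon off the chain. Along the chain, N7-C5 rises to a double bond, C3-C5 drops to a single bond and C4-C3 rises to a double bond. At the saddle point the reacting atoms form a ring of six atoms: H7, N7, C5, C3, C4 and C2. New in the products: methane, built from C2 and H7, and an open chain in which N7 bears one hydrogen and C4 bears two double bonds, to C3 and to the methylene end. Electronic energies in the gas phase, barriers from the minimum at the reactant end of the path; both levels on geometries from B3LYP-D3(BJ)/def2-SVP. The barrier of this step: 77.4 kcal/mol at B3LYP/def2-SVP; 77.1 kcal/mol at B3LYP-D3(BJ)/def2-SVP; the move, -0.3 kcal/mol. In its class, 30 steps computed alike, the same change comes to -0.5 kcal/mol in the median and to between -1.4 kcal/mol and 0.0 kcal/mol in eight of ten: this step lies inside that span. The class's median move is small, -0.5 kcal/mol, so it is the allowance that counts; for a next step computed alike expect the barrier at B3LYP-D3(BJ)/def2-SVP within 0.9 kcal/mol of its barrier at B3LYP/def2-SVP plus the class's median: of the steps counted, eight of ten or more bear that out. Taken as it is, this step's barrier at B3LYP/def2-SVP misses the one at B3LYP-D3(BJ)/def2-SVP by 0.3 kcal/mol; the class's median added gives a sum of 76.9 kcal/mol, 0.2 kcal/mol away: within the allowance. This step belongs to the 30 steps counted.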